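On seeing `[H]/N=[C:4](\N)[C:9](=[O:5])[CH:3]=[C:7](N)N>>[H]/N=[C:4](\N)[C:7](N)(N)[CH:3]=[C:9]=[O:5]`, the forecaster thought of a carbon group hopping across a three-carbon unit.

Reading the drawing for myself: C4 is the amidine carbon and starts out bonded to C9, the carbonyl carbon. C3 links C9 to C7, and C7 carries two amino groups. On the product side, C4-C7 forms and C9-C4 breaks. C9-C3 rises to a double bond and C7-C3 drops to a single bond. C7 ends up saturated, with both amino groups and the amidine on it. The product carries a ketene unit built from C3, C9 and O5.

The forecaster reasoned that a shift of this kind has no easy orbital pathway. It expected a tight, high-lying transition state with C4 roughly over the middle of the C9-C3-C7 fragment. The forecaster mistakenly took C7 to be electron-rich, though the electron-rich end of this alkene is C3, and judged that C7 and the delocalized amidine would only trim the barrier. It guessed a barrier in the range of forbidden-type carbon migrations. The forecaster expected the product to pay as well: C7 would lose its conjugation with the carbonyl, and a ketene would replace the conjugated chain. The step should therefore be clearly uphill. The forecaster reasoned that an uphill step should have a late transition state, with C4-C7 already short and C9-C4 stretched beyond it.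

Now the energies. Unless something else is named, an energy here is an electronic energy at ωB97M-V/def2-TZVP on geometries from B3LYP-D3(BJ)/def2-SVP in the gas phase, and a barrier is counted from the minimum at the reactant end of the path. For this shift the calculation gives a barrier in electronic energy above the minimum at the reactant end of the path at ωB97M-V/def2-TZVP//B3LYP-D3(BJ)/def2-SVP in the gas phase that comes to 68.8 kcal/mol. The blind forecast of 48.0 kcal/mol for the barrier in electronic energy above the minimum at the reactant end of the path at ωB97M-V/def2-TZVP//B3LYP-D3(BJ)/def2-SVP in the gas phase lies 20.8 kcal/mol under the calculated value.

Next, the new bond. The path ends with a C4-C7 distance of 1.56 Å at the product end of the path. The optimised transition state has a C4-C7 distance of 2.30 Å at the transition state. The forecast of 2.00 Å for C4-C7 is 0.30 Å shorter than the calculated value.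

Then the bond being lost. The path opens with a C9-C4 distance of 1.55 Å at the reactant end of the path. The transition state has a C9-C4 distance of 2.53 Å at the transition state. The forecast of 2.15 Å for C9-C4 is 0.38 Å shorter than the calculated value.

Charges are IAO charges and bond orders are Wiberg bond orders in the IAO basis, at B3LYP-D3(BJ)/def2-SVP. Charges on the three carbons come next. C4 carries 0.24 e on C4 at the reactant end of the path and 0.00 e on C4 at the transition state. C9 carries 0.30 e on C9 at the reactant end of the path and 0.40 e on C9 at the transition state. C7 carries 0.29 e on C7 at the reactant end of the path and 0.33 e on C7 at the transition state.

And the bond orders along the chain? The transition state has a C9-C3 bond order of 1.65, a C9-O5 bond order of 1.93 and a C7-C3 bond order of 1.00. The two bonds that form and break show a C4-C7 bond order of 0.28 and a C9-C4 bond order of 0.17.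

How far have those two come? C4-C7 stands at 31% of its change in bond order, and C9-C4 stands at 82% of its change in bond order. The two forming and breaking bonds have made 57% of their change in bond order on average. The blind forecast that the transition state would be late does not hold: the transition state is central.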